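`F/C=C(C(F)(F)F)/[CH:5]=[CH:9]\[CH:3]=[CH:4]/[CH3:2]`

How does H2 get from the methyl end of this chain over to C5, and how high is the climb?

Let us start with what is drawn: `F/C=C(C(F)(F)F)/[CH:5]=[CH:9]\[CH:3]=[CH:4]/[CH3:2]>>F/C=C(\C(F)(F)F)[CH2:5]/[CH:9]=[CH:3]\[CH:4]=[CH2:2]`. On the left, C2 is a methyl carbon that carries H2, and it is joined to C4. C4 is double-bonded to C3, C3 is single-bonded to C9, and C9 is double-bonded to C5. C5 is the carbon that receives H2. Next to it stands a carbon that bears the trifluoromethyl group and is double-bonded to a carbon with one fluorine. On the right, C5 carries the former H2 and C2 is a methylene end. So H2-C5 forms and H2-C2 breaks. C2-C4 rises to a double bond, C4-C3 drops to a single bond, C3-C9 rises to a double bond and C9-C5 drops to a single bond. The step drawn here, read from left to right, is a [1,5]-sigmatropic hydrogen shift.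

The forecaster reasoned that the shift would be one concerted motion, with a single transition state and a single stage. It expected H2-C2 and H2-C5 to change together. It reasoned that H2 would sit roughly midway between C2 and C5 at the saddle, so that the transition state would be central. The forecaster argued that the conjugation of the reactant would be lost once C5 became saturated. It expected that loss to nudge the barrier upward slightly.

Now we walk the path. Before the energies, one convention: energies are given in electronic energy at B3LYP-D3(BJ)/def2-SVP in the gas phase, unless something else is named, and a barrier is counted from the minimum at the reactant end of the path. The charges are IAO charges and the bond orders are of Wiberg's kind, in the IAO basis.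

Begin with H2 and its two carbons, C2 and C5. 26% into the stretch of the path in which the bonds change, the electronic energy at B3LYP-D3(BJ)/def2-SVP in the gas phase stands at 24.9 kcal/mol above the minimum at the reactant end of the path; H2-C5 is 1.86 Å long (bond order 0.10), H2-C2 is 1.13 Å long (0.83).

Where along this stretch is the saddle point? The transition state lies at 53% of the stretch of the path in which the bonds change. For the progress of the bond changes, the blind forecast that the transition state would be central holds: judged by how far the bond changes have come at the transition state, 49% on average (under 40% early, over 60% late), the transition state is central; the per cent of the stretch says where it lies on the way, which is another measure.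

How high is that saddle point? The calculation gives a barrier of 38.9 kcal/mol in electronic energy above the minimum at the reactant end of the path at ωB97M-V/def2-TZVP//B3LYP-D3(BJ)/def2-SVP in the gas phase. The path's own energies give a barrier of 35.6 kcal/mol in electronic energy above the minimum at the reactant end of the path at B3LYP-D3(BJ)/def2-SVP in the gas phase. The blind forecast of 37.0 kcal/mol for the barrier in electronic energy above the minimum at the reactant end of the path at B3LYP-D3(BJ)/def2-SVP in the gas phase lies 1.4 kcal/mol over the calculated value and counts as a hit.

Do H2-C2 and H2-C5 change together or one after the other? The blind forecast that the two bonds would change together along the path holds: along the path H2-C2 and H2-C5 change together. For the path as a whole, the forecast that the path would run in one stage holds: the path runs in one stage.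

Past the saddle point, look again at H2, C2 and C5. 97% into the stretch of the path in which the bonds change, the electronic energy at B3LYP-D3(BJ)/def2-SVP in the gas phase stands at 16.5 kcal/mol above the minimum at the reactant end of the path; H2-C5 is 1.11 Å long (bond order 0.86), H2-C2 is 2.01 Å long (0.05). The point at 97% of that stretch is not the path's end: its energy stands 12.6 kcal/mol above the minimum at the product end of the path. Next comes a reaction energy of 3.9 kcal/mol in electronic energy between the minima at the two ends of the path at B3LYP-D3(BJ)/def2-SVP in the gas phase.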